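Bonds to make and break in `C/[N:6]=[CH:9]/[CH-:7][N+:2]#[C:8]C1CCC1>>C[n:6]1[cH:9][cH:7][n:2][c:8]1C1CCC1`: C8-N6 has to form, and no pair of atoms loses its bond entirely. As drawn, from left to right, this step is a ring closure of a C-imidoyl nitrile ylide to an imidazole. Reading the reactant along its chain: the methyl group sits on N6, and N6 is double-bonded to C9. C9 carries one hydrogen and a single bond to C7. C7 carries one hydrogen and the formal negative charge, and it is joined to N2. N2 carries the formal positive charge and a triple bond to C8. C8 has the cyclobutyl ring as its only substituent. Note to self: the two atoms that have to meet are N6 and C8, the two ends of that chain. In the same step, C9-N6 drops to a single bond, C7-C9 rises to a double bond, and C8-N2 goes from triple to double. New in the product: a neutral five-membered ring of N6, C9, C7, N2 and C8, with both formal charges gone. N6 now bears its methyl group, C9 and C8, while C8 bears N6, N2 and the cyclobutyl ring. The geometries come from B3LYP-D3(BJ)/def2-SVP; the barriers, electronic energies in the gas phase, count from the reactant at its lowest located minimum. This step's barrier reads 2.1 kcal/mol at B3LYP-D3(BJ)/def2-SVP and 1.0 kcal/mol at ωB97M-V/def2-TZVP, a move by -1.1 kcal/mol. The median move among 77 steps of its class computed alike is -0.5 kcal/mol; the middle eight tenths reach from -1.1 kcal/mol to +1.0 kcal/mol: this step lies at the lower edge of that span. Little comes from the class's median move, -0.5 kcal/mol, so look to the allowance; take the barrier at B3LYP-D3(BJ)/def2-SVP of a next step computed alike and add the median of its class; the barrier at ωB97M-V/def2-TZVP should lie within 1.5 kcal/mol of that: for eight of ten or more of the counted steps the allowance was enough. Taken as it is, this step's barrier at B3LYP-D3(BJ)/def2-SVP misses the one at ωB97M-V/def2-TZVP by 1.1 kcal/mol; adding the median gives 1.6 kcal/mol and leaves 0.6 kcal/mol: within the allowance. This step is itself among the 77 steps counted.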